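Put the two structures side by side and look at what sits around the reacting atoms. In `[SiH2-][SH+]CCC1CCCC1` and in `Fc1ccc(CC[SH+][SiH2-])cc1` you find a shared core: a sulfur atom with a formal positive charge carries one hydrogen and is bonded to a silicon atom with a formal negative charge and two hydrogens of its own. The third group on sulfur is a chain of two methylene groups. What ends that chain? In one molecule a cyclopentyl ring, in the other a 4-fluorophenyl ring. That is the one change.

Now the step itself, drawn for the cyclopentyl member: `C1CCC(CC[S@@H+:2][SiH2-:5])C1>>C1CCC(CC[S:2][SiH3:5])C1`. Read the labels. H2 moves from S2 to Si5: S2-H2 breaks and Si5-H2 forms in the same step. Both formal charges are gone in the drawn product.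

Where does the change sit relative to these atoms? Neither on an atom that gains or loses a bond nor next to one. Two methylene carbons stand between the ring and S2, and Si5 lies one bond beyond S2.

That leaves you with questions. What does swapping the ring do to the barrier? How do the bonds and charges compare at each transition state? Where does each step end?

Before any energy, fix the setting: the setting, unless another is named: electronic energy, ωB97M-V/def2-TZVP//B3LYP-D3(BJ)/def2-SVP, the gas phase, with a barrier measured from the reactant at its lowest located minimum. How high is the barrier, then? Going from the cyclopentyl member to the 4-fluorophenyl member raises the barrier in electronic energy above the reactant at its lowest located minimum at ωB97M-V/def2-TZVP//B3LYP-D3(BJ)/def2-SVP in the gas phase by 2.4 kcal/mol, from 19.2 kcal/mol to 21.6 kcal/mol.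

Now open each transition state and judge for yourself what you see. For the bonds and charges there, one definition: by bond order is meant the Wiberg bond order in the IAO basis, by charge the IAO charge, at B3LYP-D3(BJ)/def2-SVP. The chain that carries the ring hangs on S2. The bond to ask about next is S2-H2, then Si5-H2. How far has each come in the cyclopentyl member? Si5-H2 and S2-H2 are about equally far along at the transition state of the cyclopentyl member. And how do the two bonds stand in the 4-fluorophenyl member? S2-H2 and Si5-H2 are about equally far along at the transition state of the 4-fluorophenyl member.

What else can you set side by side? The two members are about the same in the mean share of their change in bond order that the two forming and breaking bonds have made, the charge on S2, the charge on H2 and the synchronicity, all at the transition state. Turn to the silicon atom: the calculation has 0.17 e on Si5 at the transition state of the cyclopentyl member and 0.19 e on Si5 at the transition state of the 4-fluorophenyl member.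

Where does each step end? The two reactants give `[SiH3]SCCC1CCCC1` and `Fc1ccc(CCS[SiH3])cc1`, each with three hydrogens on silicon and a neutral sulfur. The reaction energy in electronic energy between the reactant and the product, each at its lowest located minimum at ωB97M-V/def2-TZVP//B3LYP-D3(BJ)/def2-SVP in the gas phase for the cyclopentyl member, -44.2 kcal/mol, and that for the 4-fluorophenyl member, -43.8 kcal/mol, are about the same.

One more view of the two barriers closes the case. The barrier in electronic energy above the reactant at its lowest located minimum at B3LYP-D3(BJ)/def2-SVP in the gas phase for the cyclopentyl member, 15.4 kcal/mol, is lower than that for the 4-fluorophenyl member, 17.5 kcal/mol.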